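The forecaster in this case could see the structures, the bonds that change, the level and the medium, and it could see no number of the calculation: no energy, no length, no bond order. Its reasoning had to start from the drawing alone. The reaction as drawn is `CC[C:3]1=[C:1](OC)[CH2:8][C:7](=O)[O:2][CH2:4]1>>CC[C:3]([C:1](OC)=[CH2:8])=[CH2:4].O=[C:7]=[O:2]`. As drawn, from left to right, this step is a retro-hetero-Diels-Alder loss of carbon dioxide from a 3,6-dihydro-2-pyranone to a diene.

The reactant is a six-membered ring of five carbons and one oxygen. C1 and C3 share the ring double bond, with a methoxy group on C1 and an ethyl group on C3. C8 is a methylene between C1 and the carbonyl carbon C7, and C4 is a methylene between C3 and the ring oxygen O2. C8-C7 and C4-O2 break, and carbon dioxide leaves with C7 and O2. C1-C3 drops to a single bond, while C8-C1 and C3-C4 rise to double bonds. O2-C7 rises to a double bond as well.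

The forecaster pictured six electrons reorganizing around the ring as both bonds broke. It mistook the product, an ordinary conjugated diene, for a cross-conjugated one, and reasoned that such a diene brought no special driving force. The forecaster expected the barrier to stay high on that account. It thought entropy would help only a little at the saddle point. The forecaster expected both breaking bonds to be stretched and still unsevered there. It reasoned that the carbon-oxygen bond was the weaker of the two and that it should be the further along. The forecaster expected the saddle point to sit midway between the two ends, since bond breaking and the shift of the double bond were thought to run in concert.

The height of the climb is the question to settle now. Throughout what comes, the level is ωB97M-V/def2-TZVP//B3LYP-D3(BJ)/def2-SVP in the gas phase and the energies are given in free energy (low modes after Grimme, 1 atm), unless something else is named; a barrier is counted from the minimum at the reactant end of the path. With the saddle point and the minima on both sides kept as optimised at B3LYP-D3(BJ)/def2-SVP, the barrier in free energy (low modes after Grimme, 1 atm) above the minimum at the reactant end of the path in the gas phase comes to 28.4 kcal/mol at B3LYP-D3(BJ)/def2-SVP, 29.3 kcal/mol at B3LYP/6-31G(d), 33.2 kcal/mol at PBE0-D3(BJ)/def2-SVP, 32.5 kcal/mol at ωB97X-D/def2-TZVP and 32.9 kcal/mol at ωB97M-V/def2-TZVP. The blind forecast of 38.0 kcal/mol for the barrier in free energy (low modes after Grimme, 1 atm) above the minimum at the reactant end of the path at ωB97M-V/def2-TZVP//B3LYP-D3(BJ)/def2-SVP in the gas phase came out 5.1 kcal/mol too high. Next comes a reaction energy in free energy (low modes after Grimme, 1 atm) between the minima at the two ends of the path at ωB97M-V/def2-TZVP//B3LYP-D3(BJ)/def2-SVP in the gas phase that comes to -7.9 kcal/mol.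

From energies the account moves to geometry. The critical structure of the step is characterised by a single imaginary frequency of 356i cm-1. Of the stretching of the two breaking bonds in the imaginary mode, C4-O2 makes up 78%. Of the two distances, the carbon-carbon bond comes up now. The calculation has C8-C7 measuring 1.52 Å at the reactant end of the path and C8-C7 measuring 1.67 Å at the transition state. The forecast of 2.20 Å for C8-C7 came out 0.53 Å too long. The carbon-oxygen bond is next. Here the optimised geometries have C4-O2 measuring 1.43 Å at the reactant end of the path and C4-O2 measuring 2.19 Å at the transition state. The forecast of 2.05 Å for C4-O2 came out 0.14 Å too short, which counts as a hit.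

Distances alone leave open how much bonding remains, and bond orders speak to that. For these quantities, the bond orders are of Wiberg's kind, in the IAO basis and the charges are IAO charges, at B3LYP-D3(BJ)/def2-SVP. The computed structure carries a C8-C7 bond order of 0.74 at the transition state and a C4-O2 bond order of 0.28. The ring bonds taking up the new multiple bonding show a C8-C1 bond order of 1.15, a C3-C4 bond order of 1.51 and an O2-C7 bond order of 1.46. Beside them stands a C1-C3 bond order of 1.31.

The look of the saddle point remains, and it turns on how much of each change has happened. C8-C7 has made 23% of its change in bond order, and C4-O2 has made 70% of its change in bond order. The two breaking bonds have made 47% of their change in bond order on average. The structure also has a synchronicity of 0.50 at the transition state. The blind forecast that the transition state would be central holds: the saddle point is central.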